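Start with the bonds in `C[Si](C)(C)c1cc[c:1]([C:4](=O)[N:8]=[N+:9]=[N-:2])cc1>>C[Si](C)(C)c1cc[c:1]([N:8]=[C:4]=O)cc1.[N:9]#[N:2]`. On the drawing, C1-N8 forms, C1-C4 breaks and N8-N9 breaks, while C4-N8 rises to a double bond and N9-N2 to a triple bond. Follow the atoms and you see ring carbon C1 leave C4 and end up on N8, while N9 and N2 depart as a molecule of nitrogen. The trimethylsilyl group on the ring takes part in none of these changes. As drawn, from left to right, this step is a Curtius rearrangement.

Now two questions for you. How high is the barrier on the way to these products, and how much does that number depend on the level you ask at? The saddle point and the minima on both sides were optimised at B3LYP-D3(BJ)/def2-SVP, and each further level below is a single point on those structures. One convention before any energy: barriers are counted from the reactant at its lowest located minimum; unless something else is named they are given in electronic energy, in the gas phase, at B3LYP-D3(BJ)/def2-SVP.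

So, how high is the climb? The calculation finds a barrier in electronic energy above the reactant at its lowest located minimum at B3LYP-D3(BJ)/def2-SVP in the gas phase that comes to 40.9 kcal/mol. And the two sides of the reaction? Between them you have a reaction energy in electronic energy between the separate, relaxed molecules of the two sides at B3LYP-D3(BJ)/def2-SVP in the gas phase that comes to -44.1 kcal/mol.

Keep the same functional and change the basis set. What do you get at B3LYP-D3(BJ)/6-31G(d)? Here you meet a barrier in electronic energy above the reactant at its lowest located minimum at B3LYP-D3(BJ)/6-31G(d)//B3LYP-D3(BJ)/def2-SVP in the gas phase that comes to 35.7 kcal/mol. Against the level of the geometry, in electronic energy in the gas phase, the change from B3LYP-D3(BJ)/def2-SVP to B3LYP-D3(BJ)/6-31G(d)//B3LYP-D3(BJ)/def2-SVP lowers the barrier, counted from the reactant at its lowest located minimum, by 5.1 kcal/mol. For the two sides, you now have a reaction energy in electronic energy between the separate, relaxed molecules of the two sides at B3LYP-D3(BJ)/6-31G(d)//B3LYP-D3(BJ)/def2-SVP in the gas phase that comes to -44.2 kcal/mol.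

Go back to the first basis set and change the functional. What does PBE0-D3(BJ)/def2-SVP say? On those same geometries you get a barrier in electronic energy above the reactant at its lowest located minimum at PBE0-D3(BJ)/def2-SVP//B3LYP-D3(BJ)/def2-SVP in the gas phase that comes to 45.7 kcal/mol. Set that beside the starting level: in electronic energy in the gas phase, the change from B3LYP-D3(BJ)/def2-SVP to PBE0-D3(BJ)/def2-SVP//B3LYP-D3(BJ)/def2-SVP raises the barrier, counted from the reactant at its lowest located minimum, by 4.9 kcal/mol. Its balance of the two sides is a reaction energy in electronic energy between the separate, relaxed molecules of the two sides at PBE0-D3(BJ)/def2-SVP//B3LYP-D3(BJ)/def2-SVP in the gas phase that comes to -40.2 kcal/mol.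

Take one more functional on that basis set. What about ωB97X-D/def2-SVP? There you find a barrier in electronic energy above the reactant at its lowest located minimum at ωB97X-D/def2-SVP//B3LYP-D3(BJ)/def2-SVP in the gas phase that comes to 43.2 kcal/mol. Again against the starting level, in electronic energy in the gas phase, the change from B3LYP-D3(BJ)/def2-SVP to ωB97X-D/def2-SVP//B3LYP-D3(BJ)/def2-SVP raises the barrier, counted from the reactant at its lowest located minimum, by 2.4 kcal/mol. The two sides stand apart by a reaction energy in electronic energy between the separate, relaxed molecules of the two sides at ωB97X-D/def2-SVP//B3LYP-D3(BJ)/def2-SVP in the gas phase that comes to -46.6 kcal/mol.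

Finally, keep that functional and change its basis set. What remains at ωB97X-D/6-311+G(d,p)? You arrive at a barrier in electronic energy above the reactant at its lowest located minimum at ωB97X-D/6-311+G(d,p)//B3LYP-D3(BJ)/def2-SVP in the gas phase that comes to 35.7 kcal/mol. Once more against the starting level, in electronic energy in the gas phase, the change from B3LYP-D3(BJ)/def2-SVP to ωB97X-D/6-311+G(d,p)//B3LYP-D3(BJ)/def2-SVP lowers the barrier, counted from the reactant at its lowest located minimum, by 5.2 kcal/mol. For the two sides, the calculation ends with a reaction energy in electronic energy between the separate, relaxed molecules of the two sides at ωB97X-D/6-311+G(d,p)//B3LYP-D3(BJ)/def2-SVP in the gas phase that comes to -50.9 kcal/mol.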